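The two partners can be read atom by atom. In the dipole `[CH2:1]=[NH+:7][CH2-:5]` the end atoms C1 and C5 each carry two hydrogens and no carbon group, and the middle atom N7 carries one hydrogen. As drawn, N7 has a formal positive charge and C5 a formal negative charge. In the alkene `COC[CH:8]=[C:6](C)C` the double bond joins C8 and C6. C6 bears two methyl groups and no hydrogen. C8 bears one hydrogen and a methoxymethyl group, whose ether oxygen stands two bonds from C8.

The reaction as drawn is `[CH2:1]=[NH+:7][CH2-:5].COC[CH:8]=[C:6](C)C>>COC[C@@H:8]1[CH2:1][NH:7][CH2:5][C:6]1(C)C`. Two bonds form, C1-C8 and C5-C6. Thus C5 meets the carbon with the two methyl groups, and C1 meets the carbon with the methoxymethyl group. C1-N7 drops to a single bond, and C8-C6 drops to a single bond. In the product `COC[C@@H:8]1[CH2:1][NH:7][CH2:5][C:6]1(C)C` a ring of five atoms runs through C1, N7, C5, C6 and C8. In that ring C6 lies between C5 and C8, and C1 lies between N7 and C8. N7 keeps its hydrogen, the formal charges of the dipole are gone, and C8 is a stereocentre as drawn.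

Both routes to this ring make the same bonds and reach the same product. They go by two names, endo and exo, and the name refers to the methoxymethyl group on C8.

From the structures alone the forecaster expected that the endo path would have the lower barrier. The forecaster reasoned that the absence of carbon groups on the dipole would keep the usual price of an endo approach small. It reasoned that the hydrogen on N7 would be a good donor toward the ether oxygen in the endo transition state. That contact should bring a stabilization worth more than the cost of coiling the arm into position. The exo approach should gain nothing beyond the bare overlap of the bonds being formed. The two methyl groups on C6 should count alike in both approaches. The forecaster judged that this one contact would set a clear gap between the two barriers.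

Unless the sentence names something else, read every energy as electronic energy at ωB97M-V/def2-TZVP on geometries from B3LYP-D3(BJ)/def2-SVP in the gas phase and every barrier as measured from the separated molecules. On the direction of the gap, the blind forecast that the endo path would have the lower barrier holds: the barrier in electronic energy above the separated molecules at ωB97M-V/def2-TZVP//B3LYP-D3(BJ)/def2-SVP in the gas phase on the exo path, 2.1 kcal/mol, is higher than that on the endo path, 0.9 kcal/mol. The blind forecast of 2.0 kcal/mol for the gap by which the endo path would lie below the other, both barriers taken in electronic energy above the separated molecules at ωB97M-V/def2-TZVP//B3LYP-D3(BJ)/def2-SVP in the gas phase, came out 0.8 kcal/mol too large, which counts as a hit.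

The saddle points themselves come next, and with them the distances of the two new bonds. The bond orders are of Wiberg's kind, in the IAO basis and the charges are IAO charges, at B3LYP-D3(BJ)/def2-SVP. The endo path reaches its transition state with 2.49 Å for C1-C8 and 2.48 Å for C5-C6 at the endo transition state. At the endo transition state, C5-C6 and C1-C8 are about equally far along. The exo path comes to its transition state with 2.55 Å for C1-C8 and 2.44 Å for C5-C6 at the exo transition state. At the exo transition state, C5-C6 and C1-C8 are about equally far along. As to the place of the saddle points on the way to the ring, the transition state is early in both paths.

The two paths can now be set side by side. The endo path is favoured over the exo path, of the paths computed, and the barrier in electronic energy above the separated molecules at ωB97M-V/def2-TZVP//B3LYP-D3(BJ)/def2-SVP in the gas phase of the exo path lies 1.2 kcal/mol above that of the endo path. For the ring closed on each path, the reaction energy in electronic energy between the separate, relaxed molecules of the two sides at ωB97M-V/def2-TZVP//B3LYP-D3(BJ)/def2-SVP in the gas phase on the endo path, -72.2 kcal/mol, and that on the exo path, -72.7 kcal/mol, are about the same. For the same two saddle points, the barrier in electronic energy above the separated molecules at B3LYP-D3(BJ)/def2-SVP in the gas phase on the endo path, -3.1 kcal/mol, is lower than that on the exo path, -0.5 kcal/mol.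

What differs between the two saddle points? Taking the new bonds one at a time, C1-C8 at the exo transition state, 2.55 Å, is longer than that bond at the endo transition state, 2.49 Å. For the other new bond, C5-C6 at the endo transition state, 2.48 Å, is longer than that bond at the exo transition state, 2.44 Å. The charges on the reacting carbons are the remaining question. The two paths are about the same in the charge on C5, the charge on C8 and the charge on C6, all at the transition state. One reacting carbon remains, and the calculation has C1 with a charge of -0.28 e at the endo transition state, beside C1 with a charge of -0.30 e at the exo transition state.

How does the barrier go with the C1-C8 distance at the transition state?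

In this pair the lower barrier in electronic energy above the separated molecules at ωB97M-V/def2-TZVP//B3LYP-D3(BJ)/def2-SVP in the gas phase goes with the shorter C1-C8 distance at the transition state.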